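Start at the reactant end of the path, with the structures as drawn: `COCC[S@H+:2][Si-:6](C)C>>COCC[S:2][SiH:6](C)C`. On the left, S2 holds three bonds, to a carbon of the methoxyethyl chain, to Si6 and to H2, and it bears a formal positive charge. Si6 also holds three bonds, to S2 and to two methyl groups, and it bears a formal negative charge. On the right neither atom bears a formal charge: S2 holds the chain and Si6, while Si6 holds S2, the two methyl groups and the former H2.

The step drawn here, read from left to right, is a shift of a hydrogen from sulfur to silicon in the Lewis adduct of a silylene with a single thiol molecule, the second half of the insertion into the S-H bond, computed in the gas phase.

Setting the two sides against each other leaves one atom that changes its partner, and that atom is H2. The new bond is Si6-H2, and S2-H2 is lost in the same step. Counted over the drawing, one bond forms and one breaks, and both involve H2. Si6 goes from three bonds to four, and S2 goes from three bonds to two. S2 and Si6 are joined on both sides of the drawing, so H2 moves between two neighbours. The methoxy end of the chain and the methyl groups on Si6 keep all their bonds.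

Following this along the path takes two conventions. What follows is electronic energy at B3LYP-D3(BJ)/def2-SVP in the gas phase, with each barrier counted from the minimum at the reactant end of the path, wherever nothing else is named. By bond order is meant the Wiberg bond order in the IAO basis, by charge the IAO charge.

The atoms to look at are S2, Si6 and H2, and the bonds to read are Si6-H2 and S2-H2. Once 7% of the stretch of the path in which the bonds change lies behind, the electronic energy at B3LYP-D3(BJ)/def2-SVP in the gas phase has come to 5.2 kcal/mol above the minimum at the reactant end of the path; Si6-H2 measures 2.33 Å (bond order 0.06), S2-H2 measures 1.37 Å (0.90).

The same two bonds, Si6-H2 and S2-H2, stay in view along the climb.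

Where does the transition state lie? The transition state comes at 60% of the stretch of the path in which the bonds change.

How high is the barrier? The calculation finds a barrier that comes to 8.7 kcal/mol above the minimum at the reactant end of the path, in electronic energy at B3LYP-D3(BJ)/def2-SVP in the gas phase, and beside it stands a barrier that comes to 12.2 kcal/mol above the minimum at the reactant end of the path, in electronic energy at ωB97M-V/def2-TZVP//B3LYP-D3(BJ)/def2-SVP in the gas phase.

How far have the bond changes come at the transition state? Judged by how far the bond changes have come at the transition state, 54% on average (under 40% early, over 60% late), the transition state is central; the per cent of the stretch says where it lies on the way, which is another measure. The path has a single stage.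

The next point to read keeps to H2, S2 and Si6. Once 92% of the stretch of the path in which the bonds change lies behind, the electronic energy at B3LYP-D3(BJ)/def2-SVP in the gas phase has come to 2.6 kcal/mol above the minimum at the reactant end of the path; Si6-H2 measures 1.52 Å (bond order 0.82), S2-H2 measures 1.99 Å (0.13).

The point at 92% of that stretch is not the path's end: its energy stands 55.8 kcal/mol above the minimum at the product end of the path. The step as drawn has a -53.2 kcal/mol reaction energy between the minima at the two ends of the path, in electronic energy at B3LYP-D3(BJ)/def2-SVP in the gas phase.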